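Begin where nothing has changed yet. Two ions face each other: the anion `[Br-:8]` and the cation `C[CH:6](C)[CH2:3][N+:9](C)(C)C`. In the cation, C6 carries two methyl groups, the hydrogen H6 and the methylene carbon C3, and C3 is bonded to the positively charged nitrogen N9, which holds three methyl groups of its own. The products are `[BrH:8]`, `C[C:6](C)=[CH2:3]` and `C[N:9](C)C`. Reading one side against the other gives the list of changes. Br8-H6 forms. H6-C6 breaks. C3-N9 breaks. C6-C3 rises to a double bond. The transition state has the anti shape.

A drawing tells which bonds change and nothing about when or at what price. What has to be known, then? Where on the path does the transition state lie? How high is it? Does the hydrogen leave C6 while it binds to Br8, or are these separate events? And where do the atoms stand, and what is the energy, at the product end?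

None of these can be answered until the terms are fixed. For the energies: unless something else is named, an energy here is an electronic energy at B3LYP-D3(BJ)/ma-def2-SVP (with p functions on hydrogen) in a conductor-like polarizable continuum model of acetonitrile, and a barrier is counted from the complex of the two partners; the geometries were optimised in that medium too. For the bonds: bond orders are Wiberg bond orders in the IAO basis.

The point to inspect is the top of the path. Three things are worth looking at there: the distance of H6 from each of its two partners, the distance between C3 and N9, and the bond order that belongs to each distance. In the calculation, at 59% of the stretch of the path in which the bonds change the electronic energy at B3LYP-D3(BJ)/ma-def2-SVP (with p functions on hydrogen) in a conductor-like polarizable continuum model of acetonitrile is 44.0 kcal/mol above the complex of the two partners, with Br8-H6 at 1.75 Å (bond order 0.47), H6-C6 at 1.52 Å (0.30), C3-N9 at 2.47 Å (0.14).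

That settles the location and the geometry of the summit. A sceptic asks next whether the height depends on the method that is used to evaluate it. On the path's own footing the step has a 44.0 kcal/mol barrier in electronic energy above the complex of the two partners at B3LYP-D3(BJ)/ma-def2-SVP (with p functions on hydrogen) in a conductor-like polarizable continuum model of acetonitrile. Evaluated again on the same geometries, the climb comes out as a 50.0 kcal/mol barrier in electronic energy above the complex of the two partners at ωB97M-V/def2-TZVP//B3LYP-D3(BJ)/ma-def2-SVP (with p functions on hydrogen) in a conductor-like polarizable continuum model of acetonitrile.

Now the question of the hydrogen. H6 takes part in two of the listed changes, one bond given up and one bond made. A single point of the path shows two bond orders side by side, yet the question concerns the whole course. Followed from end to end, along the path H6-C6 and Br8-H6 change together.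

What remains is the product end. Here the things to check are whether the former H6 now belongs to Br8, what is left between C3 and N9, and what energy the three fragments have relative to the starting complex. Computed for that end, at 98% of the stretch of the path in which the bonds change the electronic energy at B3LYP-D3(BJ)/ma-def2-SVP (with p functions on hydrogen) in a conductor-like polarizable continuum model of acetonitrile is 40.3 kcal/mol above the complex of the two partners, with Br8-H6 at 1.51 Å (bond order 0.77), H6-C6 at 2.03 Å (0.07), C3-N9 at 2.87 Å (0.02).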